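As drawn, the reaction `O=S(=O)(C(F)(F)F)[N:4]=[S@@:2](c1ccccc1)[CH2:5][CH:3]=[CH2:6]>>O=S(=O)(C(F)(F)F)[N:4]([CH2:6][CH:3]=[CH2:5])[S:2]c1ccccc1` starts from a sulfur atom, S2, that carries a phenyl ring, the methylene end C5 of an allyl chain and a double bond to N4. N4 in turn bears a sulfonyl group with a trifluoromethyl substituent. Along the chain, C5 is joined to C3, and C3 is joined by a double bond to the terminal carbon C6. On the right-hand side, N4 holds three single bonds: to S2, to the sulfonyl sulfur and to C6. The phenyl ring stays on S2. C6-N4 forms, C5-S2 breaks, C3-C5 rises to a double bond and C6-C3 drops to a single bond.

The step drawn here, read from left to right, is a [2,3] rearrangement of an allyl sulfilimine to an N-allyl sulfenamide.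

How high does the saddle point between these two structures lie? From which starting point is that height counted, and what does the number become when the method of calculation changes? One saddle point can be quoted with several barriers, so the terms come before the number. In this discussion, unless something else is named, barriers are counted from the reactant at its lowest located minimum and given in electronic energy, in the gas phase, at ωB97M-V/def2-TZVP//B3LYP-D3(BJ)/def2-SVP. The calculation finds an 18.9 kcal/mol barrier in electronic energy above the reactant at its lowest located minimum at ωB97M-V/def2-TZVP//B3LYP-D3(BJ)/def2-SVP in the gas phase.

The reactant is one molecule, so two separate partners play no part in the count. The path itself ends on the reactant side in a minimum of its own, and this is a second starting point. The saddle point then stands at an 18.9 kcal/mol barrier in electronic energy above the minimum at the reactant end of the path at ωB97M-V/def2-TZVP//B3LYP-D3(BJ)/def2-SVP in the gas phase.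

The next thing to vary is the method behind the energy, while the structures stay in place. Side by side, the barrier in electronic energy above the reactant at its lowest located minimum in the gas phase, always with the saddle point and the minima on both sides as optimised at B3LYP-D3(BJ)/def2-SVP, comes to 9.2 kcal/mol at B3LYP-D3(BJ)/def2-SVP, 12.7 kcal/mol at B3LYP-D3(BJ)/def2-TZVP, 14.4 kcal/mol at M06-2X/6-311+G(d,p) and 18.9 kcal/mol at ωB97M-V/def2-TZVP. The shift from the geometry's own level is a further quantity. Set against B3LYP-D3(BJ)/def2-SVP, B3LYP-D3(BJ)/def2-TZVP//B3LYP-D3(BJ)/def2-SVP raises the barrier, counted from the reactant at its lowest located minimum, by 3.5 kcal/mol; both barriers are in electronic energy in the gas phase. In the same way, set against B3LYP-D3(BJ)/def2-SVP, M06-2X/6-311+G(d,p)//B3LYP-D3(BJ)/def2-SVP raises the barrier, counted from the reactant at its lowest located minimum, by 5.2 kcal/mol; both barriers are in electronic energy in the gas phase.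

Where does the step lead? The rearrangement has a -14.1 kcal/mol reaction energy in electronic energy between the minima at the two ends of the path at ωB97M-V/def2-TZVP//B3LYP-D3(BJ)/def2-SVP in the gas phase. The same path shows a -23.3 kcal/mol reaction energy in electronic energy between the minima at the two ends of the path at B3LYP-D3(BJ)/def2-SVP in the gas phase.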